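`CC(C)[C@H:4]1[CH:9]=[C:3](C(F)(F)F)[O:7]1`

Right, the bonds. O7-C4 has to break. O7-C3 rises to a double bond. C9-C4 rises to a double bond. C3-C9 drops to a single bond. That is my list from the drawing. Here is the drawing itself: `CC(C)[C@H:4]1[CH:9]=[C:3](C(F)(F)F)[O:7]1>>CC(C)/[CH:4]=[CH:9]/[C:3](C(F)(F)F)=[O:7]`.

I read the left side now. The reactant holds a four-membered ring. I walk round it by labels. C4 is joined to C9 by a single bond. C9 is joined to C3 by the double bond. C3 is joined to O7, and O7 links back to C4. The trifluoromethyl group stands on C3. The isopropyl group stands on C4, which also carries one hydrogen and is a stereocentre. C9 carries one hydrogen.

Now the right side. The chain is open there. The isopropyl group still stands on C4, and C4 is double-bonded to C9. C9 is joined to C3 by a single bond. O7 is a carbonyl oxygen on C3, and the trifluoromethyl group stays on that same carbon.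

As drawn, from left to right, this step is a four-electron ring opening of a 2H-oxete.

I fix my terms next. The level here is B3LYP-D3(BJ)/def2-SVP in the gas phase and the kind of energy electronic energy, save where another is named; a barrier is measured from the minimum at the reactant end of the path. By bond order is meant the Wiberg bond order in the IAO basis. Along the path the bonds change in one stage.

Now I follow the path, and I look at O7-C4. 2% into the stretch of the path in which the bonds change, the electronic energy at B3LYP-D3(BJ)/def2-SVP in the gas phase stands at 9.9 kcal/mol above the minimum at the reactant end of the path; O7-C4 is 1.62 Å long (bond order 0.84).

Where does the transition state lie? The transition state is reached at 55% of the stretch of the path in which the bonds change.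

The bond to look at there is O7-C4 again. 55% into the stretch of the path in which the bonds change, the electronic energy at B3LYP-D3(BJ)/def2-SVP in the gas phase stands at 22.9 kcal/mol above the minimum at the reactant end of the path; O7-C4 is 2.01 Å long (bond order 0.49).

How far has the bond change come at that saddle point? Judged by how far the bond change has come at the transition state, 49% (under 40% early, over 60% late), the transition state is central; the per cent of the stretch says where it lies on the way, which is another measure.

At what share of the stretch is O7-C4 half changed? O7-C4 is half changed at 55% of the stretch of the path in which the bonds change.

How high is the barrier? The calculation gives a barrier of 22.9 kcal/mol at B3LYP-D3(BJ)/def2-SVP in the gas phase, in electronic energy, above the minimum at the reactant end of the path. Beside it stands a barrier of 25.8 kcal/mol at ωB97M-V/def2-TZVP//B3LYP-D3(BJ)/def2-SVP in the gas phase, in electronic energy, above the minimum at the reactant end of the path.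

at 55% of the stretch of the path in which the bonds change the path is not yet at its end: the energy there lies 49.9 kcal/mol above the minimum at the product end of the path. The step as a whole carries a reaction energy of -27.0 kcal/mol at B3LYP-D3(BJ)/def2-SVP in the gas phase, in electronic energy, between the minima at the two ends of the path.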